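The step as drawn, `CCC[C:5]#[N+:1][S-:6].CO[CH:9]=[CH2:8]>>CCC[C:5]1=[N:1][S:6][CH2:8][C@H:9]1OC`, places a propyl chain on C5 and a methoxy group on C9, while C8 is a methylene end. The step drawn here, read from left to right, is a 1,3-dipolar cycloaddition of a nitrile sulfide to an alkene. In `CCC[C:5]#[N+:1][S-:6]` the chain ends at C5, which is triple-bonded to N1, and N1 is bonded in turn to the terminal S6; N1 carries the formal positive charge and S6 the formal negative charge. In `CO[CH:9]=[CH2:8]` the double bond links C9 and C8, and C9 carries the methoxy oxygen and one hydrogen. Two bonds form: C5-C9 joins the carbon bearing the propyl chain to the carbon bearing the methoxy group, and S6-C8 joins the terminal sulfur to the methylene end. C9-C8 drops to a single bond, and C5-N1 is drawn as a double bond in `CCC[C:5]1=[N:1][S:6][CH2:8][C@H:9]1OC`, a five-membered ring of C5, N1, S6, C8 and C9 in which N1 and S6 carry no formal charge. C9 is a stereocentre there, drawn with one configuration and bearing hydrogen, the methoxy group, C5 and C8. The zero of every barrier is the separated molecules; nothing was optimised in a solvent model: the gas-phase geometries are kept, and the energy in such a model is computed on them as they are; barriers are told in electronic energy, at B3LYP-D3(BJ)/def2-SVP. This step's barrier is 7.9 kcal/mol in the gas phase and 11.9 kcal/mol in a conductor-like polarizable continuum model of acetonitrile; the shift with the change of medium is +4.0 kcal/mol. Among the steps counted for the class, 570 in all, the barrier shifts by a median of +2.6 kcal/mol, in eight of ten steps by +1.7 kcal/mol to +4.4 kcal/mol; this step, itself counted, lies within that span. With a further step of the class in view, the barrier in the conductor-like model of acetonitrile is estimated as the one in the gas phase plus 2.6 kcal/mol; the margin that goes with the estimate is 1.8 kcal/mol, the span's greatest distance from the median; the margin tells how well the one medium's barrier can stand in for the other's, nothing on the continuum model's accuracy; the margin of this class is larger than half of its median shift (1.8 kcal/mol against 2.6 kcal/mol): in eight of ten counted steps the barrier shifts the same way, by +1.7 kcal/mol at one end and +4.4 kcal/mol at the other. With this step's own numbers the rule reads 7.9 kcal/mol plus 2.6 kcal/mol, or 10.5 kcal/mol; computed in the conductor-like model of acetonitrile, the barrier is 11.9 kcal/mol; the gap, 1.4 kcal/mol, lies inside the margin; with nothing added the gap would be 4.0 kcal/mol.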